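Take the structure first. `[RhH2+:6]<-1(<-[P:8](C)(C)C)(<-[P:7](C)(C)C)(<-[CH:4](C[C@]2([C@H](NCc3ccccc3)COC2=[O:3])CC=C)=[CH2:1]1)<-[OH:5]C>>[RhH+:6](<-[OH:5]C)(<-[P:8](C)(C)C)(<-[P:7](C)(C)C)[C@@H:4]([CH3:1])C[C@]1(CC=C)C(OC[C@H]1NCc1ccccc1)=[O:3]` You asked how this hydrogen gets from rhodium to carbon, and what it costs. An arrow in the drawing shows a ligand atom that lends electrons to the metal, and neighbouring carbons with arrows are held side-on as one unit. Walk in from the far end: a phenyl ring, then a methylene, then a nitrogen bearing one hydrogen, attached to a ring carbon of the lactone. The ring continues through a methylene and an oxygen to the carbonyl carbon, whose oxygen is O3, and returns to a quaternary carbon. That carbon carries an allyl group and a further methylene, and this methylene leads to C4. C4 and its terminal partner C1 form the alkene, and together they lean on Rh6, where the walk ends. In the starting complex Rh6 holds two trimethylphosphine ligands and methanol. Beside them sit H6 and a second hydrogen, both bonded straight to the metal. The complex is a singly charged cation, computed without a counterion. In kind, the step is an insertion of an alkene into one rhodium-hydrogen bond of a cationic dihydride. The alkene starts lined up with the bond from Rh6 to H6, so no turn is in the barrier. A neural network potential named OrbMol v2 gave the structures and energies. One arrangement of the ligands was computed.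

A blind forecaster saw the structures, the kind of step and a remark on the starting form, and no number. It judged the cationic rhodium electron-poor despite its phosphine donors, and reasoned that H6 only had to slide a short way onto C1 through a tight saddle point, which pointed to a modest barrier. It placed the metal on the substituted carbon C4, and thought the secondary alkyl with its bulky lactone branch would cost some energy against the phosphines. It weighed a carbon-hydrogen and a metal-carbon bond gained against a side-on alkene bond and a metal-hydrogen bond lost, which favoured the product, but the open site left behind, only partly filled by an agostic contact, O3 or a hydrogen bond from H5, held the gain to a moderate one. For the saddle point it pictured an early-to-middle transition state, with Rh6-H6 only slightly stretched.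

Now the calculation. OrbMol v2 was fitted to ωB97M-V/def2-TZVPD; a small network trained at this level on similar steps corrected its electronic energies. Electronic energies contain no zero-point energy, while a hydrogen moves in this step. Barriers count from the starting minimum, as gas-phase electronic energy. The path crosses a 2.4 kcal/mol barrier. The path was traced from one initial conformer. For the barrier the forecast was 8.0 kcal/mol, 5.6 kcal/mol too high. The profile also gives 5.7 kcal/mol for the reverse step. In one direction, forward or back, the barrier is near the error of the method. Counted from the start, the final form is 3.3 kcal/mol lower. The guess for end minus start, -7.0 kcal/mol, proved 3.7 kcal/mol too low.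

Next, the atoms. C1-H6 forms while Rh6-H6 and Rh6-C1 turn into an agostic contact. Begin with the hydrogen that travels. At the transition state Rh6-H6 reads 1.61 Å; it is 1.57 Å in the reactant form and 1.85 Å in the product form. On Rh6-H6 at the transition state the forecaster gave 1.66 Å, which is 0.05 Å too long. Then turn to the carbon end. Rh6-C1 is 2.27 Å in the reactant form, 2.24 Å in the transition structure and 2.32 Å in the product form. C4-C1 measures 1.42 Å at the saddle point, against 1.38 Å in the reactant form and 1.50 Å in the product form. Rh6-C4 is 2.17 Å at the saddle point and 2.07 Å in the product form. In the reactant form Rh6-P8 is 2.38 Å, at the transition state 2.33 Å, in the product form 2.23 Å. Rh6-P7 goes from 2.28 Å through 2.32 Å at the saddle point to 2.37 Å. No length is given for C1-H6 at the transition state, where the method is less sure. C1-H6 is 1.18 Å in the product form. The drawing leaves it out, but at the end H6 and C1 are still held by Rh6, an agostic contact. The distance H5···O3 is 1.7 Å at all three points. The remaining steps of the cycle were not computed.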